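`Clc1ccc([N:5]=[N+:4]=[N-:8])cc1.C[C:6](C)=[CH2:9]>>C[C:6]1(C)[N:8]=[N:4][N:5](c2ccc(Cl)cc2)[CH2:9]1`

`C[N:5]=[N+:4]=[N-:8].C[C:6](C)=[CH2:9]>>C[N:5]1[N:4]=[N:8][C:6](C)(C)[CH2:9]1`

The two reactions shown share their class: either one, taken from left to right as drawn, is a 1,3-dipolar cycloaddition of an azide to an alkene.

Both members share the alkene on the left-hand side: a double bond joins C6, which carries two methyl groups, to the methylene carbon C9. Its partner in each member is an azide, the chain N5, N4, N8, with double bonds N5-N4 and N4-N8, a formal positive charge on N4 and a formal negative charge on N8. The right-hand side of each member is one neutral molecule with a five-membered ring, which runs N5, N4, N8, C6, C9. Two bonds are new there, N5-C9 and N8-C6. C9-C6 drops to a single bond, and N5-N4 drops to a single bond. The formal charges of the azide are gone, and no pair of atoms loses its bond outright. The one group changed is the group on N5: a 4-chlorophenyl group in the 4-chlorophenyl member, a methyl group in the methyl member. N5 is an atom whose bonds change, so the group sits directly on such an atom on both sides: at the end of the azide chain on the left, on the ring nitrogen between N4 and C9 on the right. In the 4-chlorophenyl member, the chlorine stands further off, on the aromatic ring position opposite the carbon bonded to N5.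

The four reaction energies are computed at B3LYP-D3(BJ)/def2-SVP for the gas phase; lower means further towards the negative; at 1.0 kcal/mol or less apart, two reaction energies are too close to call; a reaction energy is, for both members, the difference between the separate, relaxed molecules of the two sides, left-hand side subtracted from right-hand side; the four numbers rest on the structures optimised at B3LYP-D3(BJ)/def2-SVP, on which the harmonic frequencies are computed at the same level; the conditions behind a free energy are an ideal gas at 1 atm for each molecule, and 298.15 K; where two molecules become one, the free motion of two is traded for vibration in one, and the entropy so lost puts the reaction energy in free energy above the electronic one. The 4-chlorophenyl member has a reaction energy of -29.1 kcal/mol in electronic energy, the methyl member one of -29.0 kcal/mol; neither is named as the lower, since 0.1 kcal/mol is too close to call. In free energy the 4-chlorophenyl member shows a reaction energy of -12.7 kcal/mol, the methyl member one of -11.6 kcal/mol: the 4-chlorophenyl member is lower in reaction energy by 1.1 kcal/mol. The methyl member's reaction energy less the 4-chlorophenyl member's equals the energy of an exchange on paper, in which the methyl member's reaction runs forwards and the 4-chlorophenyl member's backwards. Between electronic energy and free energy the shifts in reaction energy are +16.4 kcal/mol for the 4-chlorophenyl member, +17.4 kcal/mol for the methyl member; the difference reads +0.1 kcal/mol in electronic energy and +1.1 kcal/mol in free energy and so changes by 1.0 kcal/mol. The count for this class covers 490 pairs built from 505 reactions: one reaction energy shifts by 17.6 kcal/mol and a pair's difference by 0.4 kcal/mol (median sizes); in eight pairs out of ten the difference changes by 0.7 kcal/mol at most; 350 pairs can be ranked in electronic energy, and in free energy the ranking is unchanged in 320, reversed in 1 and lost, as too close, in 29; this pair was itself counted. If the pair is a new one of this class, take the difference as it stands in electronic energy and use that value in free energy: eight pairs out of ten stay within 0.7 kcal/mol; of the 350 ranked pairs the ranking survives in 320; single reaction energies are shifted at least twice as much, 17.6 kcal/mol against 0.4 kcal/mol in the median; agreement between the two settings is counted; the accuracy of the harmonic treatment is a separate matter. In this pair the difference changes by 1.0 kcal/mol, outside the rule's 0.7 kcal/mol; no ranking can be given in electronic energy; in free energy the 4-chlorophenyl member is the lower.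

How often such an estimate holds was counted on some computed cases of the class; for further cases it may hold less often.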